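`c1cc(ccc1F)O[C@H:6](c1ccccc1)[CH:5]1[CH2:4][CH2:1][N:8]([CH2:7][CH2:3]1)[CH3:2]`

The molecule holds a piperidine ring and a pair of benzene rings. The ring carbon C5, across the piperidine from N8, is bonded to the side-chain carbon C6. C6 bears one benzene ring directly and reaches the other through an ether oxygen, and that second benzene ring carries fluorine at the position across from the oxygen. N8 carries the methyl carbon C2.

`c1cc(ccc1F)O[C@H:6](c1ccccc1)[CH:5]1[CH2:4][CH2:1][N:8]([CH2:7][CH2:3]1)[CH3:2]`

The moving part is C1-C4-C5-C3-C7-N8, which takes in every atom of the piperidine ring and leaves the benzene rings out. The step is a piperidine ring leaving its chair. The side chain at C5 and the methyl group on N8 are carried on that ring. OrbMol v2 (a neural network potential) produced energies and coordinates. The chair is the one in which C6 on C5 is equatorial and C2 on N8 is axial. A chair with an axial group need not be the lower of the ring's two chairs.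

The forecaster began from the drawing and judged that the starting chair was not the ring's best one, for C2 on N8 rubbed against the axial hydrogens on C3 and C4, and that strain sat in the reference form already. The ether-bearing group at C5 seemed comfortable to the forecaster, who saw no comparable strain from it. Reaching the barrier, the forecaster reasoned, cost an ordinary ring mostly eclipsing along its bonds, and a ring nitrogen with softer torsions was thought to pay a little less. Flattening near N8 was also taken to swing C2 away from the axial direction early, releasing part of the stored strain on the way up, so the forecaster placed the barrier below that of an unstrained ring. For the end form, the forecaster pictured C2 in a roomier, pseudo-equatorial-like position and the C5 group pointing roughly outward. C6 and its aryl rings were thought to rotate a little clear of the flagpole-like hydrogens at a minor cost, and the forecaster concluded that, against a strained start, the end form was only modestly uphill.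

What did the calculation find for the climb? The zero is the starting form, in gas-phase electronic energy, except where stated. The step passes through a saddle point 10.6 kcal/mol above the start in electronic energy, and it carries a barrier of 11.3 kcal/mol in free energy at 298 K, Grimme's treatment of low modes. The barrier comes from one initial conformer. How did the forecast of the barrier fare? For the barrier in electronic energy the forecast stood at 8.5 kcal/mol, 2.1 kcal/mol too low.

What shape does the ring reach at the end of the step? A chair lies at the start and a twist-boat at the end. The opposite chair lies beyond this step and was not computed. How far uphill does that end lie? The end lies 4.6 kcal/mol above the start in electronic energy. In free energy at 298 K, the end minus the start is 4.6 kcal/mol. The forecast of this gap can now be judged. The forecast of 3.5 kcal/mol for end minus start in electronic energy turned out 1.1 kcal/mol too low. The same profile gives 6.0 kcal/mol in electronic energy for the reverse step.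

Two geometric readings follow the ring along the path. The total of the bond angles around N8 goes from about 335° in the chair to 339° in the transition structure and to about 335° in the twist-boat. The total pucker of the ring moves from 0.55 Å through 0.55 Å at the transition state to 0.77 Å. Every energy and geometry here goes back to one reference method. The potential was built to copy ωB97M-V in def2-TZVPD.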